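`[CH:2]#[N+:8][CH2-:7].CCS[CH:5]=[CH2:1]`

Two bonds have to be made here, C2-C5 and C7-C1, and each is a new carbon-carbon bond between the two molecules. In the same step C5-C1 drops to a single bond, and no bond breaks. The whole change is written `[CH:2]#[N+:8][CH2-:7].CCS[CH:5]=[CH2:1]>>CCS[C@H:5]1[CH:2]=[N:8][CH2:7][CH2:1]1`.

One partner is `[CH:2]#[N+:8][CH2-:7]`, a chain of three heavy atoms. C2 carries one hydrogen and is triple-bonded to N8. N8 carries the positive formal charge and a single bond to C7. C7 is a methylene carbon with the negative formal charge. This molecule has hydrogens alone on C2 and C7, and N8 has no substituent beyond those two carbons. The two ends of the chain, C2 and C7, are the atoms that take up the new bonds.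

The other partner is ethyl vinyl sulfide, `CCS[CH:5]=[CH2:1]`. Its double bond runs between C5 and C1. C5 carries one hydrogen and the sulfur atom, and the sulfur carries the ethyl group. C1 is a plain methylene end with two hydrogens. The sulfur therefore stands directly on a reacting atom, with the ethyl group one atom out from it.

Joining the two ends of the chain to the two carbons of the double bond closes a ring. The product, `CCS[C@H:5]1[CH:2]=[N:8][CH2:7][CH2:1]1`, is a five-membered cyclic imine with no formal charges. Going round the ring, C5 is joined to C2, C2 is doubly bonded to N8, N8 is joined to C7, C7 is joined to C1, and C1 is joined back to C5. The ethylthio group stays on C5, which is now a ring carbon with one hydrogen, a stereocentre as drawn, right next to the imine carbon C2. C2 keeps its one hydrogen. C1 and C7 are now two neighbouring methylene groups of the ring, with C7 on the nitrogen.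

This reaction's class has a card, which rests on 36 reactions of our own computing; each is, as drawn, a 1,3-dipolar cycloaddition of a nitrile ylide to an alkene, and has a path that joins its two ends; all of them are computed here along the path that bonds the substituted carbon of the alkene to the nitrile carbon of the dipole, and pair a nitrile ylide with a 1,1-disubstituted alkene or a monosubstituted alkene. At ωB97M-V/def2-TZVP//B3LYP-D3(BJ)/def2-SVP in the gas phase, all energies are electronic; a barrier counts from the separated molecules. On the card the middle eight tenths of the barriers run from 0.2 kcal/mol to 10.2 kcal/mol, around a median of 4.7 kcal/mol. The card's test on itself: each member is left out in turn and given the median of the others; the mean absolute error is 3.7 kcal/mol, and 22% of the estimates lie within two kcal/mol. This reaction's own estimate, made without it, is 4.6 kcal/mol. Computed for this reaction itself, the barrier is 6.6 kcal/mol. This barrier lies inside the span in which eight of ten of the card's barriers lie. The estimate came out 2.0 kcal/mol too low, a miss smaller than the card's mean error of 3.7 kcal/mol. At the saddle point, C2-C5 measures 2.39 Å to 2.56 Å in eight of ten of the card's reactions, 2.48 Å by the card's estimate and 2.42 Å in the calculation; C7-C1 measures 2.36 Å to 2.51 Å in eight of ten of the card's reactions, 2.44 Å by the card's estimate and 2.45 Å in the calculation. By how far its bonds have changed, this is an early transition state.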